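A: Start with what is drawn in `FC(F)[C@H:6]([O:4][CH:7]=[CH2:3])[CH:1]=[CH2:8]`. C6 carries three things: a difluoromethyl group, the ether oxygen O4, and the vinyl group made of C1 and C8. O4 bears a second vinyl group, C7 and C3.

B: Then the two methylene ends, C3 and C8, can reach each other. Which bonds must change?

A: C3-C8 forms and O4-C6 breaks. In the drawn structures C7-O4 rises to a double bond, and C6-C1 rises to a double bond. C3-C7 drops to a single bond, and C1-C8 drops to a single bond. The reacting atoms form a ring of six atoms at the transition state, a chair, and the product is `FC(F)/[CH:6]=[CH:1]/[CH2:8][CH2:3][CH:7]=[O:4]`.

B: What would one say about the height from the structures alone?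

A: The forecaster reasoned that the difluoromethyl group should pull electrons away from the carbon whose bond to oxygen breaks. It thought that this would weaken that bond a little, so the barrier was expected to lie somewhat below that of an unsubstituted ether of this type. For the reaction energy, the forecaster argued that trading a carbon-oxygen single bond and a carbon-carbon pi bond for a carbonyl pi bond and a carbon-carbon sigma bond should release energy. It reasoned that neither the new alkene nor the aldehyde would add stabilisation through conjugation.

B: Before any value, which convention?

A: This one: unless something else is named, an energy here is an electronic energy at ωB97M-V/def2-TZVP on geometries from B3LYP-D3(BJ)/def2-SVP in the gas phase, and a barrier is counted from the reactant at its lowest located minimum. The saddle point then stands at a barrier of 31.0 kcal/mol in electronic energy above the reactant at its lowest located minimum at ωB97M-V/def2-TZVP//B3LYP-D3(BJ)/def2-SVP in the gas phase.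

B: And the forecast?

A: On the height, the blind forecast of 26.0 kcal/mol for the barrier in electronic energy above the reactant at its lowest located minimum at ωB97M-V/def2-TZVP//B3LYP-D3(BJ)/def2-SVP in the gas phase was 5.0 kcal/mol too low. The blind forecast of -17.0 kcal/mol for the reaction energy in electronic energy between the separate, relaxed molecules of the two sides at ωB97M-V/def2-TZVP//B3LYP-D3(BJ)/def2-SVP in the gas phase was 3.3 kcal/mol too high.

B: Now change the kind of energy. What does zero-point energy do?

A: With it the calculation finds a barrier of 30.0 kcal/mol in electronic energy with zero-point energy above the reactant at its lowest located minimum at ωB97M-V/def2-TZVP//B3LYP-D3(BJ)/def2-SVP in the gas phase.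

B: Then the enthalpy of activation?

A: That is the enthalpy difference between saddle point and reactant, meaning the electronic energy plus zero-point and thermal terms. Here going from electronic energy to enthalpy at B3LYP-D3(BJ)/def2-SVP in the gas phase lowers the barrier, counted from the reactant at its lowest located minimum, by 1.5 kcal/mol.

B: And free energy?

A: For the harmonic treatment, going from electronic energy to free energy (harmonic, 1 atm) at B3LYP-D3(BJ)/def2-SVP in the gas phase moves the barrier, counted from the reactant at its lowest located minimum, by 0.0 kcal/mol, which counts as about the same. Treating the low modes after Grimme yields a barrier of 30.7 kcal/mol in free energy (low modes after Grimme, 1 atm) above the reactant at its lowest located minimum at ωB97M-V/def2-TZVP//B3LYP-D3(BJ)/def2-SVP in the gas phase.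

B: Does the standard state matter for a single molecule rearranging?

A: The other standard state leaves a barrier of 31.0 kcal/mol in free energy (harmonic, 1 M) above the reactant at its lowest located minimum at ωB97M-V/def2-TZVP//B3LYP-D3(BJ)/def2-SVP in the gas phase.

B: One thing remains, the starting point of the count.

A: Counting from where the path itself ends on the reactant side, one obtains a barrier of 30.8 kcal/mol in electronic energy above the minimum at the reactant end of the path at ωB97M-V/def2-TZVP//B3LYP-D3(BJ)/def2-SVP in the gas phase.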